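Which groups sit on the reacting atoms, as drawn? The step as drawn is `C[Si](C)(C)c1cc[c:4]([C:8](=O)[N:2]=[N+:3]=[N-:7])cc1>>C[Si](C)(C)c1cc[c:4]([N:2]=[C:8]=O)cc1.[N:3]#[N:7]`.

The step drawn here, read from left to right, is a Curtius rearrangement.

What is the reactant? `C[Si](C)(C)c1cc[c:4]([C:8](=O)[N:2]=[N+:3]=[N-:7])cc1` is a benzene ring with two groups on opposite carbons: a trimethylsilyl group, its silicon carrying three methyl groups, and an acyl azide. C4 is the ring carbon that holds the acyl azide, and the two ring carbons next to C4 each bear one hydrogen. C8, the carbonyl carbon, is bonded to C4, to a doubly bonded oxygen and to N2. The azide chain runs from N2 through N3 to N7, with a formal positive charge on N3 and a formal negative charge on N7. The trimethylsilyl group is bonded to none of the labelled atoms.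

Which bonds break? Two do: C4-C8, which joins the ring to the carbonyl carbon, and N2-N3, drawn as a double bond inside the azide chain.

Which bond forms? One does: C4-N2, so the ring carbon C4 now bears nitrogen where it bore carbon.

Which bonds change their order? C8-N2, a single bond as drawn in the reactant, rises to a double bond. N3-N7, a double bond as drawn, becomes a triple bond, and the formal charges on N3 and N7 are gone.

What leaves the step? Two molecules do: the aryl isocyanate `C[Si](C)(C)c1cc[c:4]([N:2]=[C:8]=O)cc1`, in which C8 now bears just N2 and its oxygen, and dinitrogen, `[N:3]#[N:7]`, built from N3 and N7.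

Gas phase, electronic energies, barriers from the reactant at its lowest located minimum; the geometries come from B3LYP-D3(BJ)/def2-SVP.

+0.4 kcal/mol: by so much this step's barrier moves from B3LYP/def2-SVP, 40.5 kcal/mol, to B3LYP-D3(BJ)/def2-SVP, 40.9 kcal/mol.

The class's own record, 203 steps computed alike: a median move of +0.3 kcal/mol, eight of ten from -0.2 kcal/mol to +0.6 kcal/mol: this step lies inside that span.

Between B3LYP/def2-SVP and B3LYP-D3(BJ)/def2-SVP the class's median move is small, +0.3 kcal/mol: on a next step of this class computed alike it is the allowance that counts: 0.5 kcal/mol around the barrier at B3LYP/def2-SVP with the median added, as in eight of ten or more of these steps.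

This step's own sum, 40.8 kcal/mol, misses its barrier at B3LYP-D3(BJ)/def2-SVP by 0.1 kcal/mol: within the allowance. B3LYP-D3(BJ)/def2-SVP puts this step's barrier too high: on the same geometries ωB97M-V/def2-TZVP gives 31.8 kcal/mol.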